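Two bonds have to be made and none broken in `[CH:5]#[N+:9][NH-:1].Brc1ccc(C[C:2]#[CH:8])cc1>>Brc1ccc(C[c:2]2[cH:5][n:9][nH:1][cH:8]2)cc1`: C5-C2 forms between the carbon end of the three-atom molecule and the inner carbon of the triple bond in its partner, and N1-C8 forms between the nitrogen end of that molecule and the terminal carbon. The three-atom molecule is a short open chain. C5 carries one hydrogen and a triple bond to N9, N9 carries a formal plus charge, and N1, singly bonded to N9, carries one hydrogen and a formal minus charge. The partner is a benzene ring with a bromine and, para to it, a methylene group, and that methylene stands on C2. C8 carries the one hydrogen of the triple bond. As the new bonds form, C5-N9 drops to a double bond and C2-C8 drops to a double bond. The product has a new ring of five atoms, three carbons and two nitrogens. In this ring C2 bears the methylene group, while C5, C8 and N1 each bear one hydrogen.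

We have computed 33 reactions of this reaction's class ourselves and counted them into a card (the numbers of one class's reactions, counted together); as drawn, each of them is a 1,3-dipolar cycloaddition of a nitrile imine to an alkyne; these reactions all pair a nitrile imine with a terminal alkyne; the card takes, of each reaction, the path that bonds the substituted carbon of the alkyne to the carbon end of the dipole; their size: 10 to 15 non-hydrogen atoms in all. The level is ωB97M-V/def2-TZVP//B3LYP-D3(BJ)/def2-SVP in the gas phase, the energies are electronic, and a barrier counts from the separated molecules. From 1.5 kcal/mol to 9.4 kcal/mol run the middle eight tenths of the card's barriers; the median of all is 5.5 kcal/mol. As an estimate for a member left out, the median of the others has a mean absolute error of 2.3 kcal/mol; for 52% of the members it lies within two kcal/mol. Left out in its turn, this reaction is given 5.4 kcal/mol. The calculation on this reaction itself puts the barrier at 8.7 kcal/mol. This barrier lies inside the span in which eight of ten of the card's barriers lie. The estimate is 3.3 kcal/mol too low; this miss is larger than the card's mean error, 2.3 kcal/mol. At the saddle point, C5-C2 spans 2.32 Å to 2.47 Å over the card's middle eight tenths, is estimated at 2.36 Å and calculated at 2.32 Å; N1-C8 spans 2.28 Å to 2.45 Å over the card's middle eight tenths, is estimated at 2.37 Å and calculated at 2.38 Å.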